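Which bonds have to be made and broken in `[CH:8]#[N+:9][O-:5].C=CCOC(=O)[CH:4]=[CH2:7]>>C=CCOC(=O)[C@H:4]1[CH:8]=[N:9][O:5][CH2:7]1`?

As drawn, from left to right, this step is a 1,3-dipolar cycloaddition of a nitrile oxide to an alkene.

Two bonds are new on the product side: C8-C4 and O5-C7. No pair of bonded atoms on the left is drawn apart on the right, so the drawing shows no bond that is gone altogether. Two bonds stay but change in multiplicity: C8-N9 drops to a double bond, and C4-C7 drops to a single bond.

What are the two molecules on the left? The nitrile oxide `[CH:8]#[N+:9][O-:5]` carries a lone hydrogen on C8, with a formal positive charge on N9 and a formal negative charge on O5. The other molecule, `C=CCOC(=O)[CH:4]=[CH2:7]`, is the allyl ester of acrylic acid. Its ester group stands on C4, and C7 is the methylene end of the reacting double bond.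

What stands on the right? The product `C=CCOC(=O)[C@H:4]1[CH:8]=[N:9][O:5][CH2:7]1` is a single neutral molecule with a five-membered ring, which runs from C4 through C8, N9, O5 and C7 and closes back on C4.

Where does the ester group end up? It stands on the ring carbon bonded to C8, and the ring oxygen O5 is bonded to the methylene carbon C7. The product is drawn with C4 as a stereocentre.

In this class two molecules become one; the geometries, the harmonic frequencies and the energies all come from one level, B3LYP-D3(BJ)/def2-SVP in the gas phase; both reaction energies are taken between the separate, relaxed molecules of the two sides, the reactant side's energy being taken off the product side's; free energies are for ideal gases at 298.15 K, each species at 1 atm.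

This step has an electronic reaction energy of -40.4 kcal/mol; in free energy it stands at -24.0 kcal/mol: a correction of +16.4 kcal/mol.

The entropy term alone comes to +12.7 kcal/mol: the product is one molecule where two moved and turned freely, and that motion is now vibration; beside the entropy term stands +3.7 kcal/mol of zero-point energy and thermal enthalpy.

Over all 22,021 computed steps in which two molecules become one, whatever their class, none larger than 28 non-hydrogen atoms, +18.1 kcal/mol is the median correction, and from +16.1 kcal/mol to +19.7 kcal/mol lie four in five; for a similar step of a class not counted here: add 18.1 kcal/mol to its electronic reaction energy; margin 2.0 kcal/mol. That count is mostly of cycloadditions, though, and a whole class of any kind can lie outside its margin, often at about 15 kcal/mol.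

In this class by itself 1,539 steps are counted: a median correction of +17.3 kcal/mol, with four in five from +15.4 kcal/mol to +18.5 kcal/mol; the step told here stands inside that range.

The finer rule puts the reaction energy in free energy of a further step of the class at its electronic reaction energy plus 17.3 kcal/mol, margin 1.9 kcal/mol (how far that range reaches from its median); what the margin covers is the correction's spread, not the error of a reaction energy.

Worked on this step, the rule by the count of molecules gives -22.3 kcal/mol; computed: -24.0 kcal/mol; 1.7 kcal/mol apart, inside the count's margin of 2.0 kcal/mol.

With the class's median instead, -40.4 kcal/mol plus 17.3 kcal/mol makes -23.1 kcal/mol, 0.9 kcal/mol away from the computed -24.0 kcal/mol, inside the class's margin of 1.9 kcal/mol; here the class's rule comes nearer.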